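Look at the reaction as drawn, and start with what sits on the reacting atoms: `CCC/[C:4](C)=[S+:5]/[O-:7].C[C:3]#[C:1]C=O>>CCC[C@@:4]1(C)[S:5][O:7][C:3](C)=[C:1]1C=O`. On the left you have the sulfine `CCC/[C:4](C)=[S+:5]/[O-:7]`. C4 carries a methyl group and a propyl group and is double-bonded to S5; S5 bears the formal positive charge, and O7, attached to it, bears the formal negative charge. Its partner is the alkyne `C[C:3]#[C:1]C=O`. There C3 carries a methyl group, C1 carries the aldehyde group, and a triple bond joins the two.

What does the drawn product `CCC[C@@:4]1(C)[S:5][O:7][C:3](C)=[C:1]1C=O` ask of these atoms? C4 is now bonded to C1 and O7 to C3, so two bonds form and a ring of five atoms closes: C4, S5, O7, C3, C1. C4-S5 drops to a single bond. C1-C3 is drawn as a double bond in the product. The formal charges are gone, and every group you just met stays on its carbon. C4 now has four different substituents, and the product is drawn with one configuration at that centre.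

As drawn, from left to right, this step is a 1,3-dipolar cycloaddition of a sulfine (a thiocarbonyl oxide) to an alkyne.

The drawing settles which bonds change, and it leaves some questions open for you. Where on the path does the transition state lie? How high is it? And do C4-C1 and O7-C3 change together or one after the other?

You need two conventions for the numbers. Unless something else is named, an energy here is an electronic energy at B3LYP-D3(BJ)/def2-SVP in the gas phase, and a barrier is counted from the complex of the two partners. Charges are IAO charges and bond orders are Wiberg bond orders in the IAO basis.

Now to the path itself, and keep your eye on the two new bonds: at 25% of the stretch of the path in which the bonds change the electronic energy at B3LYP-D3(BJ)/def2-SVP in the gas phase is 16.9 kcal/mol above the complex of the two partners, with C4-C1 at 2.66 Å (bond order 0.12), O7-C3 at 1.91 Å (0.36).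

Where is the summit? The transition state lies at 32% of the stretch of the path in which the bonds change. How high is it? The calculation finds a barrier in electronic energy above the complex of the two partners at B3LYP-D3(BJ)/def2-SVP in the gas phase that comes to 18.0 kcal/mol. Right beside it stands a barrier in electronic energy above the complex of the two partners at ωB97M-V/def2-TZVP//B3LYP-D3(BJ)/def2-SVP in the gas phase that comes to 25.3 kcal/mol. And what do you call that position on the path? Judged by how far the bond changes have come, the transition state is early.

Which of the two new bonds has come further at the summit? At the transition state, O7-C3 is further along than C4-C1. You can place each new bond along the stretch as well: O7-C3 reaches half of its change at 35% of the stretch of the path in which the bonds change, and C4-C1 reaches half of its change at 56% of that stretch. How many stages does the path have? The path runs in one stage.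

Next, past the summit, look at the same two bonds again: at 77% of the stretch of the path in which the bonds change the electronic energy at B3LYP-D3(BJ)/def2-SVP in the gas phase is 11.8 kcal/mol below the complex of the two partners, with C4-C1 at 1.87 Å (bond order 0.78), O7-C3 at 1.39 Å (1.01).

The point at 77% of that stretch is not the path's end: its energy stands 45.0 kcal/mol above the minimum at the product end of the path. The step has a -56.8 kcal/mol reaction energy in electronic energy between the minima at the two ends of the path at B3LYP-D3(BJ)/def2-SVP in the gas phase. The def2-SVP basis is too small for the bonds of oxidised sulfur. This step's reaction energy is better taken from ωB97M-V/def2-TZVP, which on the same geometries gives -49.3 kcal/mol.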